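Let us begin with what is on the board. We have the diene `CS/[CH:7]=[CH:1]/[CH:5]=[CH2:9]` and the aldehyde `c1coc(C[CH:4]=[O:2])c1`. The methylthio group sits on C7, at one end of the diene. C1 and C5 are the inner carbons, and C9 is the bare methylene end. On the aldehyde, C4 is the carbonyl carbon and O2 is its oxygen. C4 also carries a methylene link to a furan ring, and we call that whole substituent the furylmethyl group.

Each molecule brings two reacting ends, and that gives us two ways of joining them. We draw one of them: `CS/[CH:7]=[CH:1]/[CH:5]=[CH2:9].c1coc(C[CH:4]=[O:2])c1>>CS[C@@H:7]1[CH:1]=[CH:5][CH2:9][O:2][C@@H:4]1Cc1ccco1`. Here C7-C4 forms and C9-O2 forms, which puts the sulfur-bearing carbon next to the carbon with the furylmethyl group. These are the ortho paths. In the other way C9-C4 forms and C7-O2 forms, which puts sulfur and the ring oxygen on the same carbon. These are the meta paths. Either way two bonds form and the product has a six-membered ring. C4-O2, C7-C1 and C5-C9 drop to single bonds, and the diene's inner C1-C5 rises to a double bond. Endo and exo then give two paths for each way of joining, four paths in all.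

What could we say from the drawings alone? The forecaster reasoned that sulfur on C7 would polarize the diene and make C9 its most nucleophilic carbon. It reasoned that C4 would be the electrophilic end of the aldehyde. The forecaster expected that the meta paths, with their pairing of C9 and C4, would lie well below both ortho paths. The forecaster expected that the furan ring lying against the diene would give the endo meta path a lower barrier than the exo meta path. The forecaster judged that the neighbouring methylthio and furylmethyl groups would hamper the endo approach among the ortho paths, so that the exo ortho path should have the lower barrier of that pair.

For the energies, energies are given in electronic energy at ωB97M-V/def2-TZVP//B3LYP-D3(BJ)/def2-SVP in the gas phase and a barrier is counted from the separated molecules, unless something else is named. The blind forecast that the barriers would rise in the order the endo meta path, the exo meta path, the exo ortho path and the endo ortho path holds as far as the calculation tells them apart: in rising order of the barrier in electronic energy above the separated molecules at ωB97M-V/def2-TZVP//B3LYP-D3(BJ)/def2-SVP in the gas phase: the endo meta path, 17.6 kcal/mol, and the exo meta path, 18.4 kcal/mol, about the same; the exo ortho path, 25.1 kcal/mol, and the endo ortho path, 25.3 kcal/mol, about the same.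

Now we look at the transition states, where the reacting atoms form a ring of six atoms on all four paths. For what comes next, bond orders are Wiberg bond orders in the IAO basis and charges are IAO charges, at B3LYP-D3(BJ)/def2-SVP. How far have the new bonds come? We take the ortho pair, beginning with the endo member. C7-C4 stands at 46% of its change in bond order at the transition state of the endo ortho path, and C9-O2 stands at 42% of its change in bond order. The transition state of the endo ortho path is central. Then we move to the exo member. C7-C4 stands at 44% of its change in bond order at the transition state of the exo ortho path, and C9-O2 stands at 44% of its change in bond order. At the transition state of the exo ortho path, C7-C4 and C9-O2 are about equally far along, and the transition state of the exo ortho path is central.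

On to the meta pair, where the bonds to watch are C9-C4 and C7-O2. C9-C4 stands at 56% of its change in bond order at the transition state of the endo meta path, and C7-O2 stands at 21% of its change in bond order. At the transition state of the endo meta path, C9-C4 is further along than C7-O2, and the transition state of the endo meta path is early. The exo member comes next. C9-C4 stands at 54% of its change in bond order at the transition state of the exo meta path, and C7-O2 stands at 27% of its change in bond order. C9-C4 is further along than C7-O2 at the transition state of the exo meta path, and the transition state of the exo meta path is central.

Let us put the barriers side by side, starting inside the meta pair. In the calculation, the barrier in electronic energy above the separated molecules at ωB97M-V/def2-TZVP//B3LYP-D3(BJ)/def2-SVP in the gas phase of the exo meta path and that of the endo meta path lie 0.8 kcal/mol apart, which counts as about the same. The endo meta path and the exo meta path lie too close to name a winner. Now we set the endo meta path beside each ortho path in turn. The barrier in electronic energy above the separated molecules at ωB97M-V/def2-TZVP//B3LYP-D3(BJ)/def2-SVP in the gas phase of the endo meta path lies 7.7 kcal/mol below that of the endo ortho path. The barrier in electronic energy above the separated molecules at ωB97M-V/def2-TZVP//B3LYP-D3(BJ)/def2-SVP in the gas phase of the endo meta path lies 7.5 kcal/mol below that of the exo ortho path.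

We turn to the carbonyl oxygen, O2, which is one of the reacting atoms on every path. What does the optimised structure give for it on each of the four? In rising order of the charge on O2 at the transition state: the endo meta path, -0.54 e; the exo meta path, -0.50 e; the endo ortho path, -0.43 e, and the exo ortho path, -0.42 e, about the same. Does the charge on O2 go along with the barrier here?

Among the four paths, in every pair that differs in both, the lower barrier in electronic energy above the separated molecules at ωB97M-V/def2-TZVP//B3LYP-D3(BJ)/def2-SVP in the gas phase goes with the more negative charge on O2 at the transition state.

Now the reaction energies. In rising order of the reaction energy in electronic energy between the separate, relaxed molecules of the two sides at ωB97M-V/def2-TZVP//B3LYP-D3(BJ)/def2-SVP in the gas phase: the exo meta path, -32.7 kcal/mol; the endo meta path, -29.0 kcal/mol, and the endo ortho path, -28.6 kcal/mol, about the same; the exo ortho path, -27.0 kcal/mol. Does the reaction energy go along with the barrier here?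

Among the four paths, in every pair that differs in both, the lower barrier in electronic energy above the separated molecules at ωB97M-V/def2-TZVP//B3LYP-D3(BJ)/def2-SVP in the gas phase goes with the lower reaction energy between the separate, relaxed molecules of the two sides; in one further pair the barrier differs though the reaction energy does not.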